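`CC(C)[S@@:5](=[O:2])[S:1][CH2:6]c1cccc([N+](=O)[O-])c1`

Let us start with what sits on each reacting atom. S5 carries the isopropyl group, the oxygen O2 and the sulfur S1. S1 is bonded to C6, and C6 bears H6 and a phenyl ring with a nitro group in the meta position. Here is the whole step as we draw it: `CC(C)[S@@:5](=[O:2])[S:1][CH2:6]c1cccc([N+](=O)[O-])c1>>CC(C)[S:5][OH:2].O=[N+]([O-])c1cccc([CH:6]=[S:1])c1`. Reading the board from left to right, H6-O2 forms, H6-C6 breaks and S1-S5 breaks. C6-S1 rises to a double bond, and one molecule becomes two. The step drawn here, read from left to right, is a syn elimination of a thiosulfinate over five centres, giving a thiocarbonyl compound and a sulfenic acid.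

What height should we give this before we see any energy? The forecaster reasoned that the sulfur-sulfur bond was already weak and polarized. It expected the sulfinyl oxygen to act as a good internal base. The forecaster argued that the five-membered ring allowed a comfortable geometry. It thought that the forming carbon-sulfur double bond would be conjugated with the ring at the transition state. The nitro group should make the benzylic hydrogen a little more acidic. From these points the forecaster guessed a figure for the barrier.

The forecaster judged the bond accounting of the overall step unfavourable. It reasoned that a sulfur-sulfur bond and a strong carbon-hydrogen bond would be lost, to be replaced by an oxygen-hydrogen bond and a weak carbon-sulfur pi bond. It also expected the sulfinyl sulfur-oxygen double-bond character to be lost. Conjugation of the thiocarbonyl group with the nitroaryl ring should recover part of this. The forecaster guessed a figure for the energy cost of the step.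

Let us fix our terms: here the level is ωB97M-V/def2-TZVP//B3LYP-D3(BJ)/def2-SVP in the gas phase, energies are told in electronic energy and a barrier is measured from the minimum at the reactant end of the path, save where something else is named. The saddle point gives us a barrier that comes to 24.0 kcal/mol in electronic energy above the minimum at the reactant end of the path at ωB97M-V/def2-TZVP//B3LYP-D3(BJ)/def2-SVP in the gas phase. The blind forecast of 28.0 kcal/mol for the barrier in electronic energy above the minimum at the reactant end of the path at ωB97M-V/def2-TZVP//B3LYP-D3(BJ)/def2-SVP in the gas phase came out 4.0 kcal/mol too high.

Now we go through the kinds of energy. Zero-point energy is the energy that every vibration keeps even at the bottom of its well. With that term in place we write down a barrier that comes to 20.4 kcal/mol in electronic energy with zero-point energy above the minimum at the reactant end of the path at ωB97M-V/def2-TZVP//B3LYP-D3(BJ)/def2-SVP in the gas phase. Enthalpy brings us to a barrier that comes to 20.2 kcal/mol in enthalpy above the minimum at the reactant end of the path at ωB97M-V/def2-TZVP//B3LYP-D3(BJ)/def2-SVP in the gas phase. Next on the board is a barrier that comes to 20.5 kcal/mol in free energy (harmonic, 1 atm) above the minimum at the reactant end of the path at ωB97M-V/def2-TZVP//B3LYP-D3(BJ)/def2-SVP in the gas phase. Treating the low modes after Grimme, we have a barrier that comes to 20.6 kcal/mol in free energy (low modes after Grimme, 1 atm) above the minimum at the reactant end of the path at ωB97M-V/def2-TZVP//B3LYP-D3(BJ)/def2-SVP in the gas phase. Changing the standard state in the harmonic case, we write a barrier that comes to 20.5 kcal/mol in free energy (harmonic, 1 M) above the minimum at the reactant end of the path at ωB97M-V/def2-TZVP//B3LYP-D3(BJ)/def2-SVP in the gas phase. The same change in the Grimme case gives a barrier that comes to 20.6 kcal/mol in free energy (low modes after Grimme, 1 M) above the minimum at the reactant end of the path at ωB97M-V/def2-TZVP//B3LYP-D3(BJ)/def2-SVP in the gas phase.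

Now for where the step leads. The step closes with a reaction energy that comes to 15.8 kcal/mol in electronic energy between the minima at the two ends of the path at ωB97M-V/def2-TZVP//B3LYP-D3(BJ)/def2-SVP in the gas phase. The blind forecast of 12.0 kcal/mol for the reaction energy in electronic energy between the minima at the two ends of the path at ωB97M-V/def2-TZVP//B3LYP-D3(BJ)/def2-SVP in the gas phase came out 3.8 kcal/mol too low. The second figure on the board is a reaction energy that comes to 5.5 kcal/mol in electronic energy between the minima at the two ends of the path at B3LYP-D3(BJ)/def2-SVP in the gas phase.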